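`COc1ccc([C:8]2=[CH:7][CH2:1]S[CH2:3]2)cc1`

Start with the ring as drawn. It has five atoms: C1, sulfur, C3, C8 and C7. C1 and C3 are the two saturated carbons, each bonded to sulfur and each carrying two hydrogens, of which H1 on C1 and H3 on C3 are the ones that will leave. C3 has C8 as its other neighbour, and C8 carries the methoxyphenyl group. C1 has C7 as its other neighbour, a ring carbon with one hydrogen, joined to C8 by the only double bond in the ring.

Drawn out with labels, the step is `COc1ccc([C:8]2=[CH:7][CH2:1]S[CH2:3]2)cc1>>COc1ccc(-[c:8]2[cH:7][cH:1]s[cH:3]2)cc1.[H][H]`. The step drawn here, read from left to right, is a loss of dihydrogen from a five-membered ring (a 1,4-elimination across the ring). H1-C1 and C3-H3 break and H1-H3 forms. The two hydrogens leave from the carbons on either side of sulfur, so the five-membered ring stays whole and ends as a thiophene with the methoxyphenyl group still on C8.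

One would expect this step to be expensive because two strong carbon-hydrogen bonds would have to stretch before the new bond between the hydrogens paid anything back. The forecaster reasoned that the electron-rich methoxyphenyl group on C8 would favour positive character at C3 (probably a mistake, since the group could conjugate with a charge at C1 but not with one at C3), so that C3-H3 should loosen before H1-H3 matured. It reasoned that so much bonding would have to reorganise before the ring gained anything that the transition state should be central. The forecaster pictured one transition state with no intermediate, so that the path would run in one stage.

For the energies that come next, unless something else is named, an energy here is an electronic energy at B3LYP-D3(BJ)/def2-SVP in the gas phase and a barrier is counted from the minimum at the reactant end of the path. For the bonds, by bond order is meant the Wiberg bond order in the IAO basis.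

Look at H1-H3, H1-C1 and C3-H3 on the climb: once 26% of the stretch of the path in which the bonds change lies behind, the electronic energy at B3LYP-D3(BJ)/def2-SVP in the gas phase has come to 57.1 kcal/mol above the minimum at the reactant end of the path; H1-H3 measures 1.19 Å (bond order 0.27), H1-C1 measures 1.44 Å (0.62), C3-H3 measures 1.43 Å (0.63). Where does the transition state lie? The transition state is reached at 36% of the stretch of the path in which the bonds change. How high is that pass? The calculation gives a barrier of 62.9 kcal/mol in electronic energy above the minimum at the reactant end of the path at ωB97M-V/def2-TZVP//B3LYP-D3(BJ)/def2-SVP in the gas phase. Beside it stands a barrier of 60.2 kcal/mol in electronic energy above the minimum at the reactant end of the path at B3LYP-D3(BJ)/def2-SVP in the gas phase. The blind forecast of 57.0 kcal/mol for the barrier in electronic energy above the minimum at the reactant end of the path at B3LYP-D3(BJ)/def2-SVP in the gas phase came out 3.2 kcal/mol too low.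

And how far have the bonds moved at the pass? The blind forecast that the transition state would be central holds: at the transition state the three forming and breaking bonds stand, on average, at 49% of their change in bond order; under 40% counts as early and over 60% as late, so it is central; the per cent of the stretch measures something else, the place on the way. Do H1-C1 and C3-H3 move as a pair? Along the path H1-C1 and C3-H3 change together. What of C3-H3 against H1-H3? The blind forecast that C3-H3 would change before H1-H3 along the path has the numbers leaning in its favour: the bond orders on the climb put C3-H3 ahead, though not by enough on every measure for a firm call. And the shape of the whole path? The forecast that the path would run in one stage holds: the path runs in one stage.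

Beyond the pass, look again at H1-H3, H1-C1 and C3-H3: once 98% of the stretch of the path in which the bonds change lies behind, the electronic energy at B3LYP-D3(BJ)/def2-SVP in the gas phase has come to 34.5 kcal/mol above the minimum at the reactant end of the path; H1-H3 measures 0.77 Å (bond order 0.93), H1-C1 measures 2.16 Å (0.04), C3-H3 measures 2.13 Å (0.05). From the point at 98% of that stretch the energy has 19.9 kcal/mol yet to fall to the minimum at the product end of the path. The step as drawn carries a reaction energy of 14.6 kcal/mol in electronic energy between the minima at the two ends of the path at B3LYP-D3(BJ)/def2-SVP in the gas phase.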